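`Br[c:6]1o[cH:9][cH:3][cH:7]1.C/[CH:8]=[CH:4]\C#N`

Every member of this series pairs a substituted furan with the same alkene, `C/[CH:8]=[CH:4]\C#N`, and the drawn structures already show which groups stand at the reacting atoms. In the alkene, C4 bears the cyano group and C8 bears the methyl group. In the furan, C6 and C9 are the two ring carbons joined to the ring oxygen. C9 carries a hydrogen atom, and C6 carries the group that varies. That group therefore sits directly on one of the two carbons that take up a new bond.

For the bromo member the labelled reaction is `Br[c:6]1o[cH:9][cH:3][cH:7]1.C/[CH:8]=[CH:4]\C#N>>C[C@@H:8]1[C@@H:9]2O[C@@:6](Br)([CH:7]=[CH:3]2)[C@@H:4]1C#N`. Two bonds form, C6-C4 and C9-C8, and no bond breaks as drawn. C4-C8, C6-C7 and C3-C9 each drop to a single bond, while C7-C3 rises to a double bond. C6, C7, C3, C9, C8 and C4 form a ring of six atoms at the transition state of each member. The ring oxygen stays bonded to C6 and C9 and becomes the bridge of the bicyclic adduct, drawn for the bromo member as `C[C@H]1[C@@H](C#N)[C@]2(Br)C=C[C@H]1O2`.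

C6 bears a bromine atom in the bromo member, `Br[c:6]1[cH:7][cH:3][cH:9]o1`, and a methylthio group in the methylthio member, `CS[c:6]1[cH:7][cH:3][cH:9]o1`. It bears a chlorine atom in the chloro member, `Cl[c:6]1[cH:7][cH:3][cH:9]o1`, and a methoxy group in the methoxy member, `CO[c:6]1[cH:7][cH:3][cH:9]o1`. As drawn, the members fall into two groups. In the bromo and chloro members a halogen atom is attached directly to C6. In the methylthio and methoxy members C6 is joined to a sulfur or oxygen atom that carries a methyl group.

From the structures one would expect a cycloaddition in which the furan supplies the electrons to the alkene with its cyano group. The forecaster reasoned that whatever pushed density into the ring would lower the barrier and that whatever drained density from it would raise the barrier. It also argued that a donor on C6 should gain from the pairing of C6 with C4. The methoxy group was expected to be the strongest donor of the set and should give the lowest barrier. The methylthio group should come second, since its overlap with the ring would be poorer at the larger sulfur. The forecaster judged that the two halogens would withdraw density and deactivate the furan. Both halogens should stand above the methylthio member. The forecaster reasoned that chlorine would withdraw more strongly than bromine and that chlorine should give the highest barrier.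

What follows is electronic energy at ωB97M-V/def2-TZVP on geometries from B3LYP-D3(BJ)/def2-SVP in the gas phase wherever nothing else is named, with each barrier counted from the separated molecules. Each member's transition state is the exo one; the endo paths are not compared here. On the height of the four barriers, the blind forecast that the barriers would rise in the order the methoxy member, the methylthio member, the bromo member and the chloro member holds as far as the calculation tells them apart: in rising order of the barrier in electronic energy above the separated molecules at ωB97M-V/def2-TZVP//B3LYP-D3(BJ)/def2-SVP in the gas phase: the methoxy member, 18.3 kcal/mol; the methylthio member, 21.4 kcal/mol; the chloro member, 22.5 kcal/mol, and the bromo member, 22.7 kcal/mol, about the same. Across the members the calculation finds a range of 4.4 kcal/mol between the lowest and the highest value of the barrier in electronic energy above the separated molecules at ωB97M-V/def2-TZVP//B3LYP-D3(BJ)/def2-SVP in the gas phase in the series.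

Which other quantity changes from member to member alongside these barriers? The energy of the whole step, from the separate reactants to the adduct, is the first candidate. In rising order of the reaction energy in electronic energy between the separate, relaxed molecules of the two sides at ωB97M-V/def2-TZVP//B3LYP-D3(BJ)/def2-SVP in the gas phase: the methoxy member, -14.1 kcal/mol; the chloro member, -12.7 kcal/mol, and the bromo member, -12.5 kcal/mol, about the same; the methylthio member, -10.8 kcal/mol. Does the reaction energy go along with the barrier here?

Among the four members, in three of the five pairs that differ in both, the lower barrier in electronic energy above the separated molecules at ωB97M-V/def2-TZVP//B3LYP-D3(BJ)/def2-SVP in the gas phase goes with the lower reaction energy between the separate, relaxed molecules of the two sides, in the other two with the higher: the two do not go one way together.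

The geometry and the charges of the saddle point are the next place to look. Bond orders are Wiberg bond orders in the IAO basis and charges are IAO charges, at B3LYP-D3(BJ)/def2-SVP. The transition state is central in all four members. The two forming bonds can be read at each saddle point, C9-C8 and then C6-C4. In rising order of the length of C9-C8 at the transition state: the methylthio member, 1.85 Å, and the methoxy member, 1.87 Å, about the same; the bromo member, 1.95 Å, and the chloro member, 1.96 Å, about the same. In rising order of the length of C6-C4 at the transition state: the chloro member, 2.36 Å, and the bromo member, 2.37 Å, about the same; the methylthio member, 2.57 Å, and the methoxy member, 2.58 Å, about the same. Taking one member from each drawn group, at the transition state of the methoxy member, C9-C8 is further along than C6-C4, and C9-C8 is further along than C6-C4 at the transition state of the bromo member. Does the C6-C4 distance at the transition state go along with the barrier?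

Among the four members, in every pair that differs in both, the lower barrier in electronic energy above the separated molecules at ωB97M-V/def2-TZVP//B3LYP-D3(BJ)/def2-SVP in the gas phase goes with the longer C6-C4 distance at the transition state; in one further pair the barrier differs though that distance does not.

The charges on the reacting carbons come next, beginning at the atom that carries the varying group. In rising order of the charge on C6 at the transition state: the methylthio member, 0.09 e, and the bromo member, 0.11 e, about the same; the chloro member, 0.17 e; the methoxy member, 0.43 e. At the other forming bond the calculation places 0.04 e on C9 at the transition state of the methoxy member and -0.08 e on C8. Beside these values stand 0.06 e on C9 at the transition state of the bromo member and -0.10 e on C8. The partner of C6 is C4, the carbon with the cyano group. In rising order of the charge on C4 at the transition state: the methoxy member, -0.31 e; the methylthio member, -0.28 e; the bromo member, -0.24 e, and the chloro member, -0.24 e, about the same. Does the charge on C4 at the transition state go along with the barrier?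

Among the four members, in every pair that differs in both, the lower barrier in electronic energy above the separated molecules at ωB97M-V/def2-TZVP//B3LYP-D3(BJ)/def2-SVP in the gas phase goes with the more negative charge on C4 at the transition state.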